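The reacting atoms and the groups on them can be read off the labelled reaction `[BH3-:7][NH3+:4].C[C@H](c1cc(F)cc(F)c1)[CH:3]=[O:8]>>[BH2:7][NH2:4].C[C@H](c1cc(F)cc(F)c1)[CH2:3][OH:8]`. As drawn, from left to right, this step is a transfer of two hydrogens from an amine borane to a carbonyl group. The amine borane here is ammonia borane, `[BH3-:7][NH3+:4]`: B7 and N4 are joined by a single bond, with a formal negative charge on B7 and a formal positive charge on N4. B7 carries three hydrogens, among them H7, and N4 carries three, among them H4. The carbonyl compound is the aldehyde `C[C@@H]([CH:3]=[O:8])c1cc(F)cc(F)c1`. Its C3 bears one hydrogen and a double bond to O8, and its remaining bond runs to a neighbouring stereocentre. O8 carries no other substituent. The stereocentre carries a methyl group, a hydrogen and a difluorophenyl group. The phenyl ring has six carbons, and its two fluorine atoms stand meta to the link to the stereocentre and meta to each other. No bond at the stereocentre or in the ring stands among those that change. Two bonds to hydrogen break, H4-N4 at the nitrogen and B7-H7 at the boron. Two new bonds form, H7-C3 and H4-O8, and in the same step C3-O8 drops to a single bond. On the product side, B7 and N4 of aminoborane, `[BH2:7][NH2:4]`, each bear two hydrogens and no formal charge. The second product is the primary alcohol `C[C@@H]([CH2:3][OH:8])c1cc(F)cc(F)c1`, in which C3 now bears the former H7 as its new hydrogen and O8 bears the former H4. Geometries from B3LYP-D3(BJ)/def2-SVP; on them electronic energies in the gas phase, barriers from the complex of the two partners. From the separated molecules this step's barrier at M06-2X/def2-TZVP reads 0.0 kcal/mol; they first bind to a complex 10.1 kcal/mol below them, and from that complex the barriers here are counted. From M06-2X/def2-TZVP to ωB97M-V/def2-TZVP this step's barrier goes from 10.1 kcal/mol to 12.2 kcal/mol: by +2.1 kcal/mol. The 155 steps of its class computed alike show +2.3 kcal/mol in the median for that change, eight of ten between +1.7 kcal/mol and +2.9 kcal/mol: this step lies inside that span. Add the class's median to a barrier at M06-2X/def2-TZVP: in eight of ten or more of these steps the sum lay within 0.6 kcal/mol of the barrier at ωB97M-V/def2-TZVP; on a next step of the class allow for as much. This step's own sum, 12.4 kcal/mol, misses its barrier at ωB97M-V/def2-TZVP by 0.2 kcal/mol: within the allowance; with nothing added the two barriers lie 2.1 kcal/mol apart; this step is one of the 155 steps counted.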